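`CCC[SiH2:5][CH2:1][C:2]#[N:6]`

Silicon, Si5, carries a propyl chain, two hydrogens and the methylene carbon C1. C1 in turn bears the cyano group, with C2 as its carbon and N6 as its nitrogen. Silicon therefore stands on the carbon next to the cyano group, and the nitrogen at the end of that group is open for a new bond. The step as drawn is `CCC[SiH2:5][CH2:1][C:2]#[N:6]>>CCC[SiH2:5][N:6]=[C:2]=[CH2:1]`. As drawn, from left to right, this step is a 1,3 shift of silicon from carbon to nitrogen in alpha-silyl nitriles.

Reading across the arrow, Si5-N6 forms and Si5-C1 breaks. C1-C2 rises to a double bond, and C2-N6, a triple bond on the left, is a double bond on the right. The propyl chain and both hydrogens stay on silicon, and C1 ends as a methylene end.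

Two questions are open. How high is the saddle point that carries silicon from one end of this unit to the other, and how do the two ends of the step compare in energy? How far does each number differ from one level to the next?

The saddle point and the minima on both sides were optimised at B3LYP-D3(BJ)/def2-SVP, and every other level here is a single point on those structures. The level is B3LYP-D3(BJ)/def2-SVP in the gas phase, the energies are given in electronic energy and a barrier is counted from the reactant at its lowest located minimum, unless something else is named. Passing from the reactant to the saddle point costs a barrier of 55.6 kcal/mol in electronic energy above the reactant at its lowest located minimum at B3LYP-D3(BJ)/def2-SVP in the gas phase. Between the two ends of the step the calculation finds a reaction energy of 8.0 kcal/mol in electronic energy between the reactant and the product, each at its lowest located minimum at B3LYP-D3(BJ)/def2-SVP in the gas phase.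

The next level removes the dispersion term and leaves the rest in place. What is the height of the saddle point there? The answer is a barrier of 57.0 kcal/mol in electronic energy above the reactant at its lowest located minimum at B3LYP/def2-SVP//B3LYP-D3(BJ)/def2-SVP in the gas phase. At B3LYP-D3(BJ)/def2-SVP, in electronic energy, the D3(BJ) dispersion term lowers the barrier, counted from the reactant at its lowest located minimum, by 1.4 kcal/mol. The two ends of the step are separated by a reaction energy of 7.3 kcal/mol in electronic energy between the reactant and the product, each at its lowest located minimum at B3LYP/def2-SVP//B3LYP-D3(BJ)/def2-SVP in the gas phase.

The third level has another functional, with the same basis set and the same dispersion term. What do the two quantities come to there? For the saddle point, the computed value is a barrier of 54.2 kcal/mol in electronic energy above the reactant at its lowest located minimum at PBE0-D3(BJ)/def2-SVP//B3LYP-D3(BJ)/def2-SVP in the gas phase. From B3LYP-D3(BJ)/def2-SVP to PBE0-D3(BJ)/def2-SVP//B3LYP-D3(BJ)/def2-SVP the barrier, counted from the reactant at its lowest located minimum, falls by 1.4 kcal/mol; both barriers are in electronic energy in the gas phase. For the two ends of the step, the calculation arrives at a reaction energy of 9.0 kcal/mol in electronic energy between the reactant and the product, each at its lowest located minimum at PBE0-D3(BJ)/def2-SVP//B3LYP-D3(BJ)/def2-SVP in the gas phase.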